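`C[C@@H:2]1[CH:8]=[C:7](C(=O)C(F)(F)F)[CH2:5][N:9]=[N:4]1`

Let us put the ring on the board and read off what is attached to it. C2 carries a methyl group and one hydrogen, and its ring neighbours are N4 and C8. C5 is an unsubstituted methylene, and its ring neighbours are N9 and C7. C7 is the carbon with the trifluoroacetyl group, and the ring double bond ties it to C8, which holds a single hydrogen. N4 and N9 sit side by side, joined by a double bond. The drawn ring has six members. Each nitrogen holds on to one carbon: N4 to C2, N9 to C5.

We write the change out in full: `C[C@@H:2]1[CH:8]=[C:7](C(=O)C(F)(F)F)[CH2:5][N:9]=[N:4]1>>C/[CH:2]=[CH:8]\[C:7](C(=O)C(F)(F)F)=[CH2:5].[N:9]#[N:4]`.

As drawn, from left to right, this step is a retro-Diels-Alder loss of dinitrogen from a 3,6-dihydropyridazine to a diene.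

Reading the two sides against each other, we see that C2-N4 and C5-N9 break. C2-C8 rises to a double bond and so does C7-C5, while C8-C7 drops to a single bond. N9-N4 goes from the double bond of the ring to the triple bond of dinitrogen. The methyl group stays on C2, the trifluoroacetyl group stays on C7, and C5 becomes the methylene end of the diene.

Before any number goes up on the board, let us retell what a forecaster expected from these structures alone. The forecaster reasoned that both carbon-nitrogen bonds would have to stretch considerably before the gain from the nitrogen triple bond and the diene could be felt. That cost would set the barrier, and the forecaster guessed its height from it. The forecaster reasoned that the methyl group on C2 would stabilise charge or radical character growing there. It expected no such help at C5, a methylene next to the carbon with the trifluoroacetyl group. It expected C2-N4 to change before C5-N9. The forecaster reasoned that the loss of dinitrogen would make the step strongly exothermic. It expected an early transition state for that reason. The path should run in one stage with no intermediate.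

Now we walk the path from the reactant end, and two conventions go in the corner of the board. Energies are given in electronic energy at B3LYP-D3(BJ)/def2-SVP in the gas phase, unless something else is named, and a barrier is counted from the minimum at the reactant end of the path. For the bonds, by bond order is meant the Wiberg bond order in the IAO basis.

What do the two breaking bonds look like near the reactant end?

At 2% of the stretch of the path in which the bonds change the electronic energy at B3LYP-D3(BJ)/def2-SVP in the gas phase is 3.0 kcal/mol above the minimum at the reactant end of the path, with C2-N4 at 1.59 Å (bond order 0.86), C5-N9 at 1.53 Å (0.91).

Next we ask where the top of the climb lies on that stretch. The transition state lies at 32% of the stretch of the path in which the bonds change.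

And how tall is that top? The calculation arrives at a barrier in electronic energy above the minimum at the reactant end of the path at B3LYP-D3(BJ)/def2-SVP in the gas phase that comes to 10.7 kcal/mol. Beside it we write a barrier in electronic energy above the minimum at the reactant end of the path at ωB97M-V/def2-TZVP//B3LYP-D3(BJ)/def2-SVP in the gas phase that comes to 14.8 kcal/mol.

On the height of the climb, the blind forecast of 34.0 kcal/mol for the barrier in electronic energy above the minimum at the reactant end of the path at B3LYP-D3(BJ)/def2-SVP in the gas phase was 23.3 kcal/mol too high. Regarding the place of the saddle point, the blind forecast that the transition state would be early does not hold: judged by how far the bond changes have come, the transition state is central.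

Do the two bonds change together or one after the other? We follow each of them through the stretch. C2-N4 reaches half of its change at 33% of the stretch of the path in which the bonds change, and C5-N9 reaches half of its change at 44% of that stretch. As to the sequence, the blind forecast that C2-N4 would change before C5-N9 along the path has the numbers leaning in its favour: they put C2-N4 ahead, though not by enough on every measure for a firm call.

Is there a stop anywhere between the two ends of the path?

The forecast that the path would run in one stage holds: the path runs in one stage.

We turn to the side of the saddle point toward the products and look once more at the same two distances, and at the energy that goes with them.

At 98% of the stretch of the path in which the bonds change the electronic energy at B3LYP-D3(BJ)/def2-SVP in the gas phase is 17.5 kcal/mol below the minimum at the reactant end of the path, with C2-N4 at 2.56 Å (bond order 0.04), C5-N9 at 2.43 Å (0.06). At 98% of that stretch the path is not yet at its end: the energy there lies 13.1 kcal/mol above the minimum at the product end of the path. The calculation gives a reaction energy of -30.6 kcal/mol in electronic energy between the minima at the two ends of the path at B3LYP-D3(BJ)/def2-SVP in the gas phase. For steps of this kind the more reliable ωB97M-V/def2-TZVP puts the reaction energy about 5 kcal/mol lower than B3LYP-D3(BJ)/def2-SVP does, which would make it about -36 kcal/mol for this step.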